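The forecaster's first thought on seeing the two reactants was that this would be a four-centre transfer with very little to help it. Put yourself in that seat for a moment, with `CC(O)N=[C:2]=[O:3]` and `C[CH3:6]` in front of you and nothing else. What has to change? Read it off the drawing: C6-C2 forms, O3-H6 forms, C6-H6 breaks, and the four atoms C6, C2, O3 and H6 make up the ring of the transition state. The product is the single molecule `CC/C(O)=N/C(C)O`.

How did the reasoning go from there? The forecaster reasoned that the alkane carbon has nothing next to it that could steady a partial charge while the hydrogen departs. It thought that the cumulene carbon would be electrophilic enough to help the new carbon-carbon bond. The forecaster judged the oxygen to be a weak base, so it expected the hydrogen shift to get poor assistance. The hydroxyl-bearing carbon on nitrogen was thought to be too remote to matter. The forecaster argued that orbital overlap in so small a ring would be poor, and it expected a very high barrier for that reason.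

And the look of the transition state? The forecaster reasoned that a step so strongly activated, without a strong energetic pull toward the product, should have a central transition state. It expected both new bonds to be partly developed there. The forecaster pictured the carbon-carbon contact as the long one of the two, and it expected the hydrogen to sit roughly equally distant from carbon and oxygen.

Now you may look at the calculation.

The RGD1 data set gives the saddle point and the energies: electronic energies at B3LYP-D3/TZVP in the gas phase, each side as the set optimised it, each molecule on its own. Ours, on the set's geometries, are the bond orders (Wiberg, IAO basis) and the IAO charges, at B3LYP-D3(BJ)/def2-SVP. The set assigned the saddle point to this reaction with a trained classifier, and it reports no path followed from it at a DFT level.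

What does the geometry of the four-membered ring look like? The saddle point shows lengths of 1.86 Å for C6-C2 and 1.37 Å for O3-H6 and 1.32 Å for C6-H6 at the transition state. The bond orders belong beside these distances: the calculation gives a C6-C2 bond order of 0.52, an O3-H6 bond order of 0.24 and a C6-H6 bond order of 0.34. The carbon-oxygen bond of the cumulene takes part as well, with a C2-O3 bond order of 1.31.

How far has each bond come? On the new carbon-carbon bond: C6-C2 has made 52% of its change in bond order. On the two bonds to the hydrogen: O3-H6 has made 28% of its change in bond order, and C6-H6 has made 65% of its change in bond order. On that pair: C6-H6 is further along than O3-H6 at the transition state. On the average: the three forming and breaking bonds have made 48% of their change in bond order on average at the transition state. The calculation also gives a synchronicity of 0.79 at the transition state.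

Where does the charge sit in the ring? The calculation puts -0.38 e on C6 at the transition state and 0.37 e on H6. On the other side of the ring it puts -0.55 e on O3 and 0.41 e on C2.

How high is the climb? The calculation gives a 79.6 kcal/mol barrier above the separate reactants. For the balance between the two sides it gives a reaction energy that comes to 5.3 kcal/mol. For the way back it gives a reverse barrier of 74.2 kcal/mol above the product.

Now take the items one by one. On the position of the transition state: the blind forecast that the transition state would be central holds: the saddle point is central. On the new carbon-carbon bond: the blind forecast of 2.15 Å for C6-C2 at the transition state is 0.29 Å longer than the calculated value. On the new bond from oxygen to hydrogen: the forecast of 1.35 Å for O3-H6 is 0.02 Å shorter than the calculated value and counts as a hit. On the height of the climb: the blind forecast of 64.0 kcal/mol for the barrier lies 15.6 kcal/mol under the calculated value.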